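Start with what sits on the reacting atoms in the drawing: `CC(C)C/[CH:2]=[CH:6]/[CH2:8][O:4][C:1](C)=[CH2:9]>>CC(C)C[C@@H:2]([CH2:9][C:1](C)=[O:4])[CH:6]=[CH2:8]`. The step drawn here, read from left to right, is a Claisen-type [3,3]-sigmatropic rearrangement of an allyl vinyl or allyl aryl ether, sulfide or amine. In the reactant, C2 carries an isobutyl group and one hydrogen, and the C6-C2 double bond has the isobutyl group and C8 trans across it. C8 is a methylene between C6 and the ether oxygen O4. On the other side of O4, C1 carries a methyl group and is double-bonded to C9, a terminal methylene. In the step, C9-C2 forms and O4-C8 breaks. C1-O4 rises to a double bond, and so does C8-C6, while C9-C1 and C6-C2 each drop to a single bond. At the saddle point the six reacting atoms form a ring with a boat shape. The product is a methyl ketone: C1 holds O4 as its carbonyl oxygen, the methyl group and C9. C9 is a methylene linking C1 to C2. C2 carries the isobutyl group, one hydrogen, C9 and a vinyl group made of C6 and C8, and it is a stereocentre, drawn as a single configuration. Every barrier here is an electronic energy at B3LYP-D3(BJ)/def2-SVP; the zero of every barrier is the reactant at its lowest located minimum; no structure was relaxed in a solvent model: each such model acts on the gas-phase geometries as they are. For this step the calculation gives a barrier of 29.7 kcal/mol in the gas phase and of 28.9 kcal/mol in a conductor-like polarizable continuum model of toluene, and the shift is -0.8 kcal/mol. In the class as counted, 2,229 steps, the barrier shifts by a median of -0.6 kcal/mol, in eight of ten steps by -1.1 kcal/mol to -0.1 kcal/mol; this step, itself counted, lies within that span. Should a further step of the class come up, the class's rule gives that step's barrier in the conductor-like model of toluene as the one in the gas phase less 0.6 kcal/mol, the margin being 0.5 kcal/mol, the span's greatest distance from the median; the margin speaks of the shift alone and leaves open whether the continuum model is right; with 0.5 kcal/mol of margin on 0.6 kcal/mol, eight cases of ten share the sign of the shift, while its size runs from -1.1 kcal/mol to -0.1 kcal/mol. Worked through for this step, 29.7 kcal/mol less 0.6 kcal/mol equals 29.1 kcal/mol, beside 28.9 kcal/mol computed in the conductor-like model of toluene; the gap, 0.2 kcal/mol, lies inside the margin; with nothing taken off the gap would be 0.8 kcal/mol.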